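What changes from one alkyne to the next in these four ring closures, and what goes along with the barrier?

Let us start with the drawing, taking the bromo member as our example: `C/[N+:2]([CH2-:7])=[CH:8]/c1ccc([N+](=O)[O-])cc1.Br[C:4]#[CH:3]>>C[N:2]1[CH2:7][C:4](Br)=[CH:3][C@@H:8]1c1ccc([N+](=O)[O-])cc1`. One molecule, `[CH2-:7]/[N+:2](C)=[CH:8]\c1ccc([N+](=O)[O-])cc1`, stands unchanged in all four members. Its N2 bears the positive charge and carries a methyl group, a negatively charged methylene end, C7, and a double bond to C8. C8 in turn carries a phenyl ring with a nitro group opposite the point of attachment. The other molecule is the alkyne, here `[CH:3]#[C:4]Br`. Its C3 carries a hydrogen atom and its C4 carries the bromine atom. Two bonds form, C8-C3 and C7-C4. Drawn as a triple bond in the alkyne, C3-C4 stands as a double bond in the product, and N2-C8 drops from a double bond to a single bond. That product, `CN1CC(Br)=C[C@@H]1c1ccc([N+](=O)[O-])cc1`, holds a five-membered ring of one nitrogen and four carbons.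

The varied group sits on C4, directly on the atom that takes the new bond from C7. C3, the atom that takes the new bond from C8, carries hydrogen in every member, and C7 and C8 carry the same groups in all four. The remaining partners are `[CH:3]#[C:4]Cl` for the chloro member, `[CH:3]#[C:4]C` for the methyl member and `[CH:3]#[C:4]C(F)(F)F` for the trifluoromethyl member. As drawn, the four fall into two pairs. In the bromo and chloro members a halogen atom is bonded to C4. In the methyl and trifluoromethyl members a carbon atom is bonded to C4, and that carbon bears three hydrogens in one and three fluorines in the other.

That leaves the open questions. How high is the barrier for each partner? And which other quantity changes from member to member along with it: the reaction energy, how far each new bond has come, or a distance at the transition state? We take them one at a time.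

Barriers come first, and energies need a convention. What follows is electronic energy at ωB97M-V/def2-TZVP on geometries from B3LYP-D3(BJ)/def2-SVP in the gas phase, with each barrier counted from the separated molecules, wherever nothing else is named. For these four ring closures, in rising order of the barrier in electronic energy above the separated molecules at ωB97M-V/def2-TZVP//B3LYP-D3(BJ)/def2-SVP in the gas phase: the trifluoromethyl member, -3.4 kcal/mol; the bromo member, 1.5 kcal/mol, and the chloro member, 2.3 kcal/mol, about the same; the methyl member, 4.4 kcal/mol.

Now take the energy of the whole reaction, from the separate molecules to the five-membered ring. In rising order of the reaction energy in electronic energy between the separate, relaxed molecules of the two sides at ωB97M-V/def2-TZVP//B3LYP-D3(BJ)/def2-SVP in the gas phase: the trifluoromethyl member, -90.8 kcal/mol, and the chloro member, -90.7 kcal/mol, and the bromo member, -90.2 kcal/mol, about the same; the methyl member, -82.5 kcal/mol.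

Next, how far has each new bond come at the transition state? A word on the measure: the bond orders are of Wiberg's kind, in the IAO basis, at B3LYP-D3(BJ)/def2-SVP. We go through the members one at a time. C8-C3 stands at 20% of its change in bond order at the transition state of the methyl member, and C7-C4 stands at 25% of its change in bond order. C7-C4 and C8-C3 are about equally far along at the transition state of the methyl member. The trifluoromethyl partner comes next: C8-C3 stands at 16% of its change in bond order at the transition state of the trifluoromethyl member, and C7-C4 stands at 18% of its change in bond order. C7-C4 and C8-C3 are about equally far along at the transition state of the trifluoromethyl member. On the halogen side, C8-C3 stands at 17% of its change in bond order at the transition state of the chloro member, and C7-C4 stands at 22% of its change in bond order. Then, C8-C3 stands at 16% of its change in bond order at the transition state of the bromo member, and C7-C4 stands at 21% of its change in bond order. And where on the path does each transition state stand? The transition state is early in all four members.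

Now the distances, beginning with C8-C3. In rising order of the length of C8-C3 at the transition state: the methyl member, 2.46 Å; the trifluoromethyl member, 2.55 Å; the bromo member, 2.60 Å, and the chloro member, 2.60 Å, about the same. Does the barrier go along with that distance?

Among the four members, in three of the five pairs that differ in both, the lower barrier in electronic energy above the separated molecules at ωB97M-V/def2-TZVP//B3LYP-D3(BJ)/def2-SVP in the gas phase goes with the longer C8-C3 distance at the transition state, in the other two with the shorter: the two do not go one way together.

The other new bond is C7-C4. The optimised structures have a C7-C4 distance of 2.35 Å at the transition state of the methyl member, beside a C7-C4 distance of 2.43 Å at the transition state of the trifluoromethyl member. For the halogen partners, the calculation has a C7-C4 distance of 2.38 Å at the transition state of the chloro member and a C7-C4 distance of 2.40 Å at the transition state of the bromo member. Does the barrier go along with the C7-C4 distance at the transition state?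

Among the four members, in every pair that differs in both, the lower barrier in electronic energy above the separated molecules at ωB97M-V/def2-TZVP//B3LYP-D3(BJ)/def2-SVP in the gas phase goes with the longer C7-C4 distance at the transition state; in two further pairs the barrier differs though that distance does not.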